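How high is the barrier of this step, and which of its many numbers should I call the barrier?

Look at the drawing first: `O=[C:9]1[CH2:4][C:2](Cl)=[C:6](c2ccccc2)[CH2:7][O:1]1>>O=[C:9]=[O:1].Cl[C:2](=[CH2:4])[C:6](c1ccccc1)=[CH2:7]`. Chlorine sits on C2 and a phenyl ring on C6, and a double bond joins those two carbons. C4 is a methylene between C2 and the carbonyl carbon C9. C7 is a methylene between C6 and the ring oxygen O1. O1 is bonded to C9, which closes a six-membered ring.

As drawn, from left to right, this step is a retro-hetero-Diels-Alder loss of carbon dioxide from a 3,6-dihydro-2-pyranone to a diene.

C4-C9 and C7-O1 break. C4-C2, C6-C7 and O1-C9 each rise to a double bond, and C2-C6 drops to a single bond. Both groups stay attached and end up on the central carbons of the diene.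

The forecaster reasoned that the phenyl ring and the chlorine should conjugate with the emerging diene and lower both the barrier and the reaction energy. The forecaster reasoned that trading a carbon-carbon and a carbon-oxygen single bond for a second carbon-oxygen double bond and an extra carbon-carbon double bond would leave the step uphill in electronic energy.

We need one yardstick before any number. Unless something else is named, an energy here is an electronic energy at ωB97M-V/def2-TZVP on geometries from B3LYP-D3(BJ)/def2-SVP in the gas phase, and a barrier is counted from the reactant at its lowest located minimum.

The calculation arrives at a barrier of 45.6 kcal/mol in electronic energy above the reactant at its lowest located minimum at ωB97M-V/def2-TZVP//B3LYP-D3(BJ)/def2-SVP in the gas phase. The blind forecast of 43.0 kcal/mol for the barrier in electronic energy above the reactant at its lowest located minimum at ωB97M-V/def2-TZVP//B3LYP-D3(BJ)/def2-SVP in the gas phase was 2.6 kcal/mol too low.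

Now change the kind of energy and leave everything else alone. Zero-point energy comes in first and yields a barrier of 43.1 kcal/mol in electronic energy with zero-point energy above the reactant at its lowest located minimum at ωB97M-V/def2-TZVP//B3LYP-D3(BJ)/def2-SVP in the gas phase. Enthalpy is next, with a barrier of 43.1 kcal/mol in enthalpy above the reactant at its lowest located minimum at ωB97M-V/def2-TZVP//B3LYP-D3(BJ)/def2-SVP in the gas phase. Free energy gives a barrier of 43.4 kcal/mol in free energy (harmonic, 1 atm) above the reactant at its lowest located minimum at ωB97M-V/def2-TZVP//B3LYP-D3(BJ)/def2-SVP in the gas phase.

The treatment of low modes after Grimme gives each vibration an entropy between that of a harmonic oscillator and that of a free rotor, nearer the rotor the softer the vibration, while zero-point energy and enthalpy stay harmonic. That treatment gives a barrier of 43.3 kcal/mol in free energy (low modes after Grimme, 1 atm) above the reactant at its lowest located minimum at ωB97M-V/def2-TZVP//B3LYP-D3(BJ)/def2-SVP in the gas phase. The standard state is the last switch, and the harmonic route gives a barrier of 43.4 kcal/mol in free energy (harmonic, 1 M) above the reactant at its lowest located minimum at ωB97M-V/def2-TZVP//B3LYP-D3(BJ)/def2-SVP in the gas phase. The route through low modes gives a barrier of 43.3 kcal/mol in free energy (low modes after Grimme, 1 M) above the reactant at its lowest located minimum at ωB97M-V/def2-TZVP//B3LYP-D3(BJ)/def2-SVP in the gas phase.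

Keep those geometries and turn to the level of theory. With the saddle point and the minima on both sides kept as optimised at B3LYP-D3(BJ)/def2-SVP, the barrier in electronic energy above the reactant at its lowest located minimum in the gas phase comes to 40.3 kcal/mol at B3LYP-D3(BJ)/def2-SVP, 39.8 kcal/mol at B3LYP-D3(BJ)/6-31G(d), 46.4 kcal/mol at M06-2X/6-311+G(d,p) and 45.6 kcal/mol at ωB97M-V/def2-TZVP. Against the geometry's own level, in electronic energy in the gas phase, the change from B3LYP-D3(BJ)/def2-SVP to B3LYP-D3(BJ)/6-31G(d)//B3LYP-D3(BJ)/def2-SVP moves the barrier, counted from the reactant at its lowest located minimum, by 0.5 kcal/mol, which counts as about the same. Beside it, in electronic energy in the gas phase, the change from B3LYP-D3(BJ)/def2-SVP to M06-2X/6-311+G(d,p)//B3LYP-D3(BJ)/def2-SVP raises the barrier, counted from the reactant at its lowest located minimum, by 6.1 kcal/mol.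

Solvent models come last. First, going from the gas phase to a conductor-like polarizable continuum model of acetonitrile at B3LYP-D3(BJ)/def2-SVP, in electronic energy, lowers the barrier, counted from the reactant at its lowest located minimum, by 1.9 kcal/mol. Staying with that solvent, going from the gas phase to the SMD (solvation model based on density) continuum model of acetonitrile at B3LYP-D3(BJ)/def2-SVP, in electronic energy, lowers the barrier, counted from the reactant at its lowest located minimum, by 1.1 kcal/mol. Turning to the second solvent, going from the gas phase to a conductor-like polarizable continuum model of toluene at B3LYP-D3(BJ)/def2-SVP, in electronic energy, moves the barrier, counted from the reactant at its lowest located minimum, by 1.0 kcal/mol, which counts as about the same. Its other model completes the set: going from the gas phase to the SMD (solvation model based on density) continuum model of toluene at B3LYP-D3(BJ)/def2-SVP, in electronic energy, moves the barrier, counted from the reactant at its lowest located minimum, by 0.2 kcal/mol, which counts as about the same.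

The path ends with a -0.2 kcal/mol reaction energy in electronic energy between the minima at the two ends of the path at ωB97M-V/def2-TZVP//B3LYP-D3(BJ)/def2-SVP in the gas phase. The geometry's level gives a -0.1 kcal/mol reaction energy in electronic energy between the minima at the two ends of the path at B3LYP-D3(BJ)/def2-SVP in the gas phase. Full separation gives a 2.2 kcal/mol reaction energy in electronic energy between the separate, relaxed molecules of the two sides at ωB97M-V/def2-TZVP//B3LYP-D3(BJ)/def2-SVP in the gas phase. The blind forecast of 9.0 kcal/mol for the reaction energy in electronic energy between the separate, relaxed molecules of the two sides at ωB97M-V/def2-TZVP//B3LYP-D3(BJ)/def2-SVP in the gas phase was 6.8 kcal/mol too high.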